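`c1cc(Nc2c[cH:3][c:8](c3nonc32)[NH:5][C:2]([C:4](F)([F:1])F)=[O:7])c(cc1)-c1ccccc1`

The moving part is the C2-N5 bond, which ties the carbonyl carbon of a trifluoroacetyl group to the amide nitrogen on a benzene ring fused to an oxadiazole: `c1cc(Nc2c[cH:3][c:8](c3nonc32)[NH:5][C:2]([C:4](F)([F:1])F)=[O:7])c(cc1)-c1ccccc1`. No bond forms or breaks: this is a turn about the carbon-nitrogen bond in an N-aryl amide. The position opposite C8 on that ring carries a secondary amine bearing a biphenyl group. The origin of the energies and structures is the neural network potential OrbMol v2.

The forecaster, given only the drawing and the motion, read the start as the familiar trans-type secondary amide, with C8 syn to O7 and H5 pointing away, the ring free to lie almost coplanar with the amide, and H5 able to touch the neighbouring nitrogen of the fused oxadiazole. That arrangement was judged unusually well stabilised. The trifluoromethyl group on C2 was taken to make the carbonyl hungrier for the electrons on N5, while the electron-poor fused ring competed for those same electrons, and the two pulls seemed roughly to cancel. A typical anilide barrier therefore looked likely, nudged upward by the loss of the contact at H5 and, the forecaster mistakenly supposed, by the absence of any surroundings to stabilise the polar ground state, an absence that in fact lowers an amide's rotation barrier. The end form was pictured with the aryl ring pressed against the trifluoromethyl group and forced out of plane, losing conjugation and the contact at H5, with the N5-H5 and C2-O7 dipoles mistakenly taken as parallel (they are parallel in the starting form and partly opposed in this one) and the fluorine lone pairs repelling the ring's electrons, and it was placed well uphill, further than in a simple anilide. At the saddle, the forecaster reasoned, the lone pair on N5 stood orthogonal to the carbonyl system, and C2-N5 had to stretch almost to a single bond.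

The computed path runs as follows. C8 and H5 trade places: C8 is on the side of O7 in the starting form, H5 in the final form. The torsions about the moving bond trace this exchange. In the starting form the torsion angle O7-C2-N5-H5 is about 175°, at the top of the barrier 61°, in the final form about 5°, and at the top of the barrier the torsion angle O7-C2-N5-C8 comes to -65°; it is about 5° in the starting form and about 175° in the final form. At the top of the barrier both groups on N5 lean toward O7, one on each face of the carbonyl plane. Attention then turns to the bond itself. In the starting form C2-N5 is 1.35 Å, at the top of the barrier 1.43 Å, in the final form 1.36 Å. The nitrogen and the carbonyl answer in their own coordinates. In the starting form the angle sum at N5 is 359°, at the top of the barrier about 335°, in the final form 359°. C2-O7 passes from 1.20 Å in the starting form to 1.19 Å at the top of the barrier and to 1.20 Å in the final form. Neighbouring rotors join in. A turn about N5-C8 comes with the motion. The tilt about N5-C8, counted from flat, is about 80° in the starting form, about 50° at the top of the barrier and about 85° in the final form. The forecaster's picture of an almost coplanar ring at the start did not hold for the conformer computed. The group joined through C2-C4 turns as well. The dihedral angle O7-C2-C4-F1 passes from about 180° in the starting form to 125° at the top of the barrier and to about -125° in the final form.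

The energies come next. Barriers count from the starting minimum, as gas-phase electronic energy, except where stated. The computation returns a barrier of 16.5 kcal/mol in electronic energy. One initial conformer underlies the barrier. The thermal treatment yields a barrier of 16.2 kcal/mol in free energy at 298 K, low modes treated after Grimme. Counted from the start, the final form is 1.9 kcal/mol higher in electronic energy. The path carries 14.6 kcal/mol in electronic energy for the reverse step. The free energy of the step at 298 K comes to 2.6 kcal/mol. Only one of the two ways over the top was followed. A further note concerns the energies. The potential imitates ωB97M-V with def2-TZVPD.

The forecast can now be set against these values. On the barrier in electronic energy the forecaster gave 17.0 kcal/mol, which is 0.5 kcal/mol too high. The guess for end minus start in electronic energy, 7.0 kcal/mol, turned out 5.1 kcal/mol too high. The forecast of 1.43 Å for the axis at the transition state met the computed value.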